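`COC(=O)[C:5](C#N)=[N+:7]=[N-:9].N#CC[CH:8]=[CH2:1]`

How far along its path does the saddle point of this step lie, and does that go with the other steps of its class?

Start with the ring of atoms in which the bonds change: at the saddle point, the reacting atoms C5, N7, N9, C8 and C1 form a ring of five atoms. Now look at the structures that carry those atoms. The reaction as drawn is `COC(=O)[C:5](C#N)=[N+:7]=[N-:9].N#CC[CH:8]=[CH2:1]>>COC(=O)[C@:5]1(C#N)[N:7]=[N:9][C@@H:8](CC#N)[CH2:1]1`.

As drawn, from left to right, this step is a 1,3-dipolar cycloaddition of a diazo compound to an alkene.

Take the diazo compound, `COC(=O)[C:5](C#N)=[N+:7]=[N-:9]`. Its carbon, C5, has no hydrogen and bears three groups: a methyl ester group, a cyano group and the chain of two nitrogens. C5 is drawn with a double bond to N7, and N7 with a double bond to N9. N7 bears the formal plus charge, and N9, at the end of the chain, bears the formal minus charge.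

The alkene is `N#CC[CH:8]=[CH2:1]`. Its carbon C1 is a methylene end with two hydrogens and no other group. Its carbon C8 has one hydrogen and bears a cyanomethyl group. The cyano group of this partner stands on no reacting atom: it sits on the methylene next to C8.

The product is `COC(=O)[C@:5]1(C#N)[N:7]=[N:9][C@@H:8](CC#N)[CH2:1]1`. Two bonds form. C5-C1 is a new bond between the diazo carbon and the methylene end, and N9-C8 is a new bond between the terminal nitrogen and the alkene carbon that bears the cyanomethyl group. C5-N7 drops to a single bond, and C1-C8 drops to a single bond. N7-N9 is drawn as a double bond on both sides of the arrow.

Read round the new ring of the product, the atoms run C5, C1, C8, N9, N7 and back to C5. C5 keeps its ester and cyano groups, C8 keeps its hydrogen and its cyanomethyl group, and C1 is the ring methylene between those two carbons. The product carries no formal charges, and it is drawn with C5 and C8 as stereocentres.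

The two new bonds join unlike ends as drawn. C5-C1 links a carbon with two groups and no hydrogen to a carbon with two hydrogens. N9-C8 links a nitrogen with no group on it to a carbon with one hydrogen and one group.

At B3LYP-D3(BJ)/def2-SVP in the gas phase: electronic energies, counted from the complex of the two partners; a bond's progress is the share made of its change in Wiberg bond order between the path's two ends. The barrier comes to 22.3 kcal/mol, the reaction energy to -19.0 kcal/mol. The saddle point in numbers: C5-C1 2.23 Å (bond order 0.35) and N9-C8 2.13 Å (bond order 0.37). The 657 steps of its class, computed alike, have a median of 34% for how far the two forming bonds have come at the saddle point, and eight of ten lie between 27% and 39%; here it is 37% on the mean: this step lies inside that span. These steps split at their median reaction energy, -23.3 kcal/mol: the more downhill half has its saddle points at a median of 32%, the other half at 37%: in this class the bonds have come less far at the saddle points of the more downhill steps; this step is of the less downhill half. Its class beside two others computed alike, in the order of their median reaction energies; each gives that median and the median of how far the bonds have come at the saddle points: 120 steps of the kind a 1,3-dipolar cycloaddition of an azomethine imine to an alkene: -37.5 kcal/mol, 31%; this step's own class, 657 steps: -23.3 kcal/mol, 34%; 44 steps of the kind a loss of carbon dioxide from a 1,3,4-oxathiazol-2-one to a nitrile sulfide: +8.6 kcal/mol, 62%. In this step's class the bonds have come within 7 points of the class's median in eight of ten or more of the steps: so much to allow for on a next step of the class; less far the more downhill that next step is. For steps of this kind the more reliable ωB97M-V/def2-TZVP puts the reaction energy about 8 kcal/mol lower than B3LYP-D3(BJ)/def2-SVP does, which would make it about -27 kcal/mol for this step. At ωB97M-V/def2-TZVP the median reaction energy for this step's class would be about -31 kcal/mol in place of -23.3 kcal/mol. At ωB97M-V/def2-TZVP the median reaction energy for the loss of carbon dioxide from a 1,3,4-oxathiazol-2-one to a nitrile sulfide would be about +18 kcal/mol in place of +8.6 kcal/mol.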